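`c1ccc(F)c(c1)C(=O)[c:7]1[c:5]([NH:1][C:3](=[O:4])[CH3:2])n(C)nc1C`

The part that moves is the C3-N1 bond, which ties the acetyl group to the amide nitrogen in this molecule: `c1ccc(F)c(c1)C(=O)[c:7]1[c:5]([NH:1][C:3](=[O:4])[CH3:2])n(C)nc1C`. The motion is a turn around the carbon-nitrogen bond in an N-aryl amide. Let me read the neighbourhood first. N1 carries H1, the carbonyl carbon C3 and the ring carbon C5 of a pyrazole. C3 carries O4 and the methyl carbon C2. Beside C5 sits C7, which bears an ortho-fluorobenzoyl group, while the other neighbour of C5 is a ring nitrogen with its own methyl group. OrbMol v2 (a neural network potential) supplied energies and structures. The drawing leaves plenty open, and these are the questions I want to settle. Which group stands beside O4 at each stage? How far does each torsion travel? Does C3-N1 stretch once the carbonyl turns away from N1? Does N1 stay the same shape at the top? Does the pyrazole sit still while the acetyl group turns? And what does the whole trip cost?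

Start with the torsions. The side of O4 is held by C5 in the starting form and by H1 in the final form. The torsion O4-C3-N1-C5 goes from about 15° through -76° at the top of the barrier to about 165°. The torsion O4-C3-N1-H1 reads 57° at the top of the barrier, against about 155° in the starting form and about 20° in the final form. Picture the halfway geometry next: at the top of the barrier both groups on N1 lean toward O4, one on each face of the carbonyl plane. Now the bond lengths. C3-N1 is 1.39 Å in the starting form, 1.45 Å at the top of the barrier and 1.39 Å in the final form. C3-O4 passes from 1.21 Å in the starting form to 1.20 Å at the top of the barrier and to 1.21 Å in the final form. C3-C2 goes from 1.51 Å through 1.50 Å at the top of the barrier to 1.51 Å. On to the nitrogen itself. At the top of the barrier the angle sum at N1 comes to about 345°; it is 351° in the starting form and 352° in the final form. Then the ring side of the molecule. The group joined through N1-C5 turns as well. The twist about N1-C5 (zero when flat) is about 50° in the starting form, about 25° at the top of the barrier and about 70° in the final form. Just one of the two ways over the top was calculated.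

That settles the shapes, and the energies come next. Counting starts at the starting minimum, with gas-phase electronic energy. The path passes through a saddle point 15.7 kcal/mol above the start. The path was followed from a single initial conformer. The second minimum sits 3.5 kcal/mol above the first. That leaves 12.2 kcal/mol for the reverse step. OrbMol v2 imitates ωB97M-V in def2-TZVPD.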